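The groups on the reacting atoms can be read straight off the reaction as drawn: `N#C[C:9]#[N+:6][O-:3].CC[C:5]#[C:4]C(=O)OC>>CC[c:5]1[c:9](C#N)[n:6][o:3][c:4]1C(=O)OC`. As drawn, from left to right, this step is a 1,3-dipolar cycloaddition of a nitrile oxide to an alkyne.

The left side holds two molecules. The nitrile oxide `N#C[C:9]#[N+:6][O-:3]` has a three-atom unit of C9, N6 and O3, with a triple bond from C9 to N6, a formal plus charge on N6 and a formal minus charge on O3. A cyano group sits on C9. The alkyne `CC[C:5]#[C:4]C(=O)OC` has a triple bond between C5 and C4. C5 carries an ethyl group, and C4 carries a methyl ester, attached through its carbonyl carbon. Neither alkyne carbon bears a hydrogen. The two ends of the three-atom unit, C9 and O3, are the atoms that bond to the alkyne. The right side holds one molecule, `CC[c:5]1[c:9](C#N)[n:6][o:3][c:4]1C(=O)OC`, a neutral isoxazole with a five-membered ring of C5, C9, N6, O3 and C4. Two bonds are new: C9-C5 joins the cyano-bearing carbon to the ethyl-bearing alkyne carbon, and O3-C4 joins the oxygen to the ester-bearing alkyne carbon. No bond between these atoms is gone. C9-N6 and C5-C4, triple bonds in the reactants, are ring bonds in the product, and the formal charges on N6 and O3 are gone.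

The energies are electronic, in the gas phase; both levels are run on one set of geometries, from B3LYP-D3(BJ)/def2-SVP; by reaction energy is meant the difference between the separate, relaxed molecules of the two sides. For this step the calculation gives a reaction energy of -80.6 kcal/mol at B3LYP-D3(BJ)/def2-SVP and of -75.4 kcal/mol at B3LYP-D3(BJ)/def2-TZVP, a shift of +5.2 kcal/mol. For this class (231 counted steps), the shift has a median of +6.5 kcal/mol, eight of ten from +5.4 kcal/mol to +7.7 kcal/mol; this step, one of those counted, lies under that span. Given a further step of the class, its reaction energy at B3LYP-D3(BJ)/def2-SVP plus 6.5 kcal/mol stands for the one at B3LYP-D3(BJ)/def2-TZVP; 1.2 kcal/mol is the margin, that span's farthest reach from its median; it is the shift's spread that the margin measures: how near either level comes to the true value is another matter. On this step: -80.6 kcal/mol plus 6.5 kcal/mol gives -74.1 kcal/mol, where B3LYP-D3(BJ)/def2-TZVP gives -75.4 kcal/mol; the difference, 1.3 kcal/mol, is outside the margin. This step's reaction energy is better taken from ωB97M-V/def2-TZVP, which on the same geometries gives -87.8 kcal/mol.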